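Start with what the forecaster could see, and what it could not. It had the structures in front of it, as you have them now, and the two bonds that change; it had none of the numbers of the calculation. The reaction as drawn: `C([C@@H]1C[C@H]([C@H](C)[C@@H]([N:2]1CCC[CH2:3][Br:7])c1ccccc1)O)CO>>C1C[N+:2]2([CH2:3]C1)[C@H](CCO)C[C@@H](O)[C@H](C)[C@@H]2c1ccccc1.[Br-:7]`. As drawn, the step is a displacement of bromide by an amine of the same chain, which closes a ring. Read the reactant first. You find a six-membered ring with a phenyl group, a methyl group, a hydroxyl group and a hydroxyethyl arm. A four-carbon chain on N2 carries the bromine. N2-C3 forms and C3-Br7 breaks. The product has a second ring, a five-membered one. N2 carries the positive charge in the product, and bromide stands apart.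

What should such a step cost? The forecaster reasoned that a neutral molecule must separate charge in the gas phase, and it expected that to push the barrier up. It expected the five-membered closure to help. The forecaster thought that the substituted ring carbons beside N2 would raise the barrier at the new quaternary centre. Could a hydroxyl group give relief? The forecaster reasoned that a weak contact from a hydroxyl group to the departing bromine might stabilise the growing charge. The forecaster judged that this relief would leave the barrier below an unassisted case.

And the geometry? The forecaster reasoned that charge separation in the gas phase should make the transition state late. It expected C3-Br7 to be greatly stretched. It expected N2-C3 to be fairly advanced and well above its final length, with the ring constraint and the substituents at nitrogen keeping it a little long.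

Now to the calculation. A neural network potential named OrbMol v2 provided both energies and geometries. The measure is gas-phase electronic energy, from the starting minimum. What is the barrier? The computation yields a barrier that comes to 27.6 kcal/mol. The blind guess of 26.0 kcal/mol for the barrier proved 1.6 kcal/mol too low. The step as a whole carries a reaction energy of 6.5 kcal/mol between the minima at either end, with the products still together as an ion pair. The path was followed from one initial conformer.

Next, the bonds. The bond orders are Wiberg's, taken from GFN2-xTB. Take the bond that breaks: the calculation yields C3-Br7 of length 1.95 Å in the path's first minimum and a C3-Br7 distance of 2.48 Å at the saddle point. The forecast of 2.50 Å for C3-Br7 came out 0.02 Å too long. How much bonding do the two carry at the saddle point? The computed structure has C3-Br7 with a bond order of 0.57 and N2-C3 with a bond order of 0.31. By these bond orders, the transition state lies earlier than the forecaster's guess of "late". The forming bond remains, and for it you read an N2-C3 distance of 2.07 Å at the transition state and an N2-C3 distance of 1.53 Å at the end of the path. The blind guess of 2.05 Å for N2-C3 at the transition state was 0.02 Å too short. The potential imitates ωB97M-V/def2-TZVPD. The reaction energy is uphill only because nothing solvates the ions in the gas phase: in a polar solvent such a ring closure runs downhill, to the ammonium salt.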